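Start with what is drawn, and trust nothing else yet: `C[C:1]1(C)[CH:3]=[CH:5][CH:6]=[C:7](c2ccc(F)cc2)[S:9]1>>C[C:1](C)=[CH:3]/[CH:5]=[CH:6]\[C:7](c1ccc(F)cc1)=[S:9]`. C1 carries two methyl groups and is bonded to S9. C7, the other ring neighbour of S9, carries a 4-fluorophenyl group. S9-C1 breaks and the ring opens; S9-C7 rises to a double bond, C1-C3 rises to a double bond, and C5-C6 does the same, while C3-C5 and C6-C7 each drop to a single bond.

The partner is `CCO[C:7]1=[CH:6][CH:5]=[CH:3][C:1](C)(C)[S:9]1>>CCO[C:7](/[CH:6]=[CH:5]\[CH:3]=[C:1](C)C)=[S:9]`. The ring is the same, the two methyl groups on C1 are the same, and an ethoxy group stands on C7 in place of the 4-fluorophenyl group. The change therefore sits on C7, an atom that trades one double bond for another, next to S9 and outside the breaking bond itself.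

What has to be known? Does a group in that position touch the barrier at all, and by how much? What happens at the transition state to the bond that breaks? Where does each reaction end?

The energies need a convention: barriers are counted from the reactant at its lowest located minimum; unless something else is named they are given in electronic energy, in the gas phase, at ωB97M-V/def2-TZVP//B3LYP-D3(BJ)/def2-SVP. In the calculation, going from the ethoxy member to the 4-fluorophenyl member raises the barrier in electronic energy above the reactant at its lowest located minimum at ωB97M-V/def2-TZVP//B3LYP-D3(BJ)/def2-SVP in the gas phase by 6.9 kcal/mol, from 25.4 kcal/mol to 32.3 kcal/mol. And the level of the geometries themselves, what does it give for the pair? The barrier in electronic energy above the reactant at its lowest located minimum at B3LYP-D3(BJ)/def2-SVP in the gas phase for the 4-fluorophenyl member, 24.5 kcal/mol, is higher than that for the ethoxy member, 16.4 kcal/mol.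

A barrier says what a step demands, and the structure at the saddle point still has to be looked at. The bond to ask about is S9-C1, the one bond drawn as breaking; the group on C7 stands next to its sulfur end. How long is it in each optimised saddle point? S9-C1 at the transition state of the ethoxy member, 2.46 Å, is shorter than that bond at the transition state of the 4-fluorophenyl member, 2.65 Å.

A distance is one measure of a bond, and a sceptic wants a second one. Throughout, by bond order is meant the Wiberg bond order in the IAO basis, at B3LYP-D3(BJ)/def2-SVP. How much of its change has S9-C1 made in each member? In the computed bond orders, the share of its change in bond order that S9-C1 has made at the transition state of the ethoxy member, 60%, is smaller than that at the transition state of the 4-fluorophenyl member, 75%. Where on the path do the two saddle points stand? The transition state is late in both members.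

That leaves the end of the step, the ring-opened thione side of each reaction. For these two, the calculation has it that the reaction energy in electronic energy between the separate, relaxed molecules of the two sides at ωB97M-V/def2-TZVP//B3LYP-D3(BJ)/def2-SVP in the gas phase for the ethoxy member, 5.5 kcal/mol, is lower than that for the 4-fluorophenyl member, 19.8 kcal/mol.

Does the S9-C1 distance at the transition state go along with the barrier here?

In this pair the lower barrier in electronic energy above the reactant at its lowest located minimum at ωB97M-V/def2-TZVP//B3LYP-D3(BJ)/def2-SVP in the gas phase goes with the shorter S9-C1 distance at the transition state.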